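`[N-:8]=[N+:3]=[O:6].C[C:4](C)=[CH:7]C1OCCO1`

Note to self, for later. Start from the ring: five atoms, N8, N3 and O6 from one partner, C4 and C7 from the other. The reaction as drawn is `[N-:8]=[N+:3]=[O:6].C[C:4](C)=[CH:7]C1OCCO1>>C[C:4]1(C)[N:8]=[N:3][O:6][C@@H:7]1C1OCCO1`.

As drawn, from left to right, this step is a 1,3-dipolar cycloaddition of nitrous oxide to an alkene.

On the left, N3 is the middle atom of its chain, bonded to N8 on one side and O6 on the other. N3 carries a formal plus charge and N8 a formal minus charge. C4 and C7 are joined by a double bond. C4 carries two methyl groups; C7 carries one hydrogen and the ring with two oxygen atoms.

Two bonds form: O6-C7 and N8-C4. So O6 ends up on the carbon with the hydrogen, and N8 on the carbon with the two methyl groups. C4-C7 drops to a single bond. O6-N3 drops to a single bond as well.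

Now read the ring round in the drawn product: C4, N8, N3, O6, C7 and back to C4. N8 and N3 are joined by a double bond there, and the formal charges are gone. C4 now has four neighbours: the two methyl carbons, C7 and N8. C7 is bonded to C4, O6, the carbon of the oxygen-bearing ring and its hydrogen, and it is drawn as a stereocentre.

Two conventions for these notes. Here the level is B3LYP-D3(BJ)/def2-SVP in the gas phase, energies are told in electronic energy and a barrier is measured from the complex of the two partners, save where something else is named. Also, the bond orders are of Wiberg's kind, in the IAO basis.

Look at O6-C7 and N8-C4 on the climb. 27% of the way along the stretch of the path in which the bonds change, the electronic energy at B3LYP-D3(BJ)/def2-SVP in the gas phase lies 26.3 kcal/mol above the complex of the two partners; O6-C7 measures 2.25 Å (bond order 0.18), N8-C4 measures 2.19 Å (0.22).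

Where does the transition state lie? The transition state lies at 43% of the stretch of the path in which the bonds change.

How high does it stand? The climb to it comes out as a 28.8 kcal/mol barrier in electronic energy above the complex of the two partners at B3LYP-D3(BJ)/def2-SVP in the gas phase. Next to it stands a 33.4 kcal/mol barrier in electronic energy above the complex of the two partners at ωB97M-V/def2-TZVP//B3LYP-D3(BJ)/def2-SVP in the gas phase.

How far have the two forming bonds come at the transition state? The two forming bonds have made 39% of their change in bond order at the transition state, on average: by that measure (under 40% early, over 60% late) it is early; where it lies on the way, in per cent of the stretch, is another measure. Along the path the bonds change in one stage.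

Back to O6-C7 and N8-C4, now on the way down. 95% of the way along the stretch of the path in which the bonds change, the electronic energy at B3LYP-D3(BJ)/def2-SVP in the gas phase lies 1.7 kcal/mol above the complex of the two partners; O6-C7 measures 1.58 Å (bond order 0.84), N8-C4 measures 1.57 Å (0.89). The point at 95% of that stretch is not the path's end: its energy stands 6.8 kcal/mol above the minimum at the product end of the path. For the whole step the calculation gives a reaction energy that comes to -5.1 kcal/mol in electronic energy between the minima at the two ends of the path at B3LYP-D3(BJ)/def2-SVP in the gas phase.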